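`COC[N:6]=[N+:8]=[N-:3].NC(=O)[CH:5]=[CH2:2]`

Notes to self on the azide plus acrylamide cycloaddition. Bonds that have to be made: N6-C2 forms and N3-C5 forms. Nothing is marked as breaking outright. The whole labelled reaction is `COC[N:6]=[N+:8]=[N-:3].NC(=O)[CH:5]=[CH2:2]>>COC[N:6]1[N:8]=[N:3][C@H:5](C(N)=O)[CH2:2]1`.

Reading the structures. The azide is `COC[N:6]=[N+:8]=[N-:3]`. N6 is the nitrogen that carries the methoxymethyl group, N8 is the central nitrogen with the formal positive charge, and N3 is the terminal nitrogen with the formal negative charge. The alkene is `NC(=O)[CH:5]=[CH2:2]`. C2 is the unsubstituted methylene end, and C5 is the carbon that bears the primary amide group. In the product `COC[N:6]1[N:8]=[N:3][C@H:5](C(N)=O)[CH2:2]1` the substituted nitrogen N6 is joined to the methylene carbon C2, and the terminal nitrogen N3 is joined to the amide-bearing carbon C5. The drawn ring of the product has five members, with three nitrogens in a row and two carbons. C2-C5 drops to a single bond. In the drawing, N6-N8 drops to a single bond too, and the charges on N8 and N3 are gone. C5 becomes a stereocentre. The reacting atoms at the saddle point form a ring of five atoms, and the amide carbonyl group is given as s-cis to the reacting C2-C5 double bond.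

Questions I want answered on the way from the reactant end to the product end. How long are the two forming bonds at the start of the stretch, and what is the energy there? Where on the path does the transition state lie? Do the bonds change in one go or in separate phases? How high is the barrier?

Conventions, so I do not trip over them on rereading: barriers are counted from the complex of the two partners; unless something else is named they are given in electronic energy, in the gas phase, at B3LYP-D3(BJ)/def2-SVP. Also, the bond orders are of Wiberg's kind, in the IAO basis and the charges are IAO charges.

Start at the reactant end and look at the two gaps between the azide nitrogens and the alkene carbons: 2% into the stretch of the path in which the bonds change, the electronic energy at B3LYP-D3(BJ)/def2-SVP in the gas phase stands at 5.3 kcal/mol above the complex of the two partners; N6-C2 is 2.50 Å long (bond order 0.07), N3-C5 is 2.73 Å long (0.04).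

Next thing to locate is the top of the profile. In the calculation, the transition state lies at 45% of the stretch of the path in which the bonds change. As for its character, judged by how far the bond changes have come, the transition state is early.

Now the course of the two new bonds. For the substituted nitrogen and the methylene carbon, N6-C2 is half changed at 53% of the stretch of the path in which the bonds change. For the terminal nitrogen and the amide-bearing carbon, N3-C5 is half changed at 59% of that stretch. On the overall form of the process, along the path the bonds change in one stage.

How high is the climb? The path's own level has a 14.4 kcal/mol barrier in electronic energy above the complex of the two partners at B3LYP-D3(BJ)/def2-SVP in the gas phase. The single point on the same geometry comes out as an 18.8 kcal/mol barrier in electronic energy above the complex of the two partners at ωB97M-V/def2-TZVP//B3LYP-D3(BJ)/def2-SVP in the gas phase.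

Finally, go to the product side and check the same two contacts in the closing ring: 76% into the stretch of the path in which the bonds change, the electronic energy at B3LYP-D3(BJ)/def2-SVP in the gas phase stands at 0.7 kcal/mol above the complex of the two partners; N6-C2 is 1.68 Å long (bond order 0.80), N3-C5 is 1.92 Å long (0.69).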